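`COC[N@@H+:4](C)[BH3-:9].C[CH:8]=[O:6]`

What does swapping a hydrogen on the carbonyl carbon for a methyl group do to this transfer of two hydrogens?

Start with what stays the same. In both reactions a nitrogen, N4, carries a methyl group, a methoxymethyl group, the hydrogen H4 and a boron, B9, and B9 in turn carries H9. In both, the second molecule brings a carbonyl group, with C8 double-bonded to O6. The methyl member is drawn as `COC[N@@H+:4](C)[BH3-:9].C[CH:8]=[O:6]>>COC[N:4](C)[BH2:9].C[CH2:8][OH:6]`, and the hydrogen member as `COC[N@H+:4](C)[BH3-:9].[CH2:8]=[O:6]>>COC[N:4](C)[BH2:9].[CH3:8][OH:6]`. Reading either line from left to right, H9 goes from B9 to C8 and H4 goes from N4 to O6. Four bonds are at stake in the same step: B9-H9 and H4-N4 break, H9-C8 and H4-O6 form. C8-O6 drops to a single bond.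

The one difference is the group on C8, a hydrogen in one member and a methyl group in the other. That group is attached directly to an atom that gains a bond.

Three questions are open. How high is the barrier in each member? How far has each bond come at the transition state? What charge sits on C8 there?

Take the barrier. Unless something else is named, an energy here is an electronic energy at ωB97M-V/def2-TZVP on geometries from B3LYP-D3(BJ)/def2-SVP in the gas phase and a barrier is counted from the separated molecules. Going from the hydrogen member to the methyl member raises the barrier in electronic energy above the separated molecules at ωB97M-V/def2-TZVP//B3LYP-D3(BJ)/def2-SVP in the gas phase by 3.3 kcal/mol, from 3.6 kcal/mol to 6.9 kcal/mol.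

Now the transition states, with the terms for reading them: charges are IAO charges and bond orders are Wiberg bond orders in the IAO basis, at B3LYP-D3(BJ)/def2-SVP. The transition state is early in both members.

Begin at C8, where the group sits. How do the two bonds of the moving H9 stand to each other? At the transition state of the hydrogen member, B9-H9 and H9-C8 are about equally far along, and B9-H9 and H9-C8 are about equally far along at the transition state of the methyl member.

Next, set H9-C8 beside the two bonds of H4. At the transition state of the hydrogen member, H4-O6 is less advanced than H9-C8, and H9-C8 is further along than H4-N4 at the transition state of the hydrogen member. At the transition state of the methyl member, H9-C8 is further along than H4-O6, and at the transition state of the methyl member, H9-C8 is further along than H4-N4.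

What of the two bonds of H4 themselves? H4-O6 and H4-N4 are about equally far along at the transition state of the hydrogen member, and at the transition state of the methyl member, H4-O6 and H4-N4 are about equally far along.

And the charge on C8, the atom that bears the group? The charge on C8 at the transition state of the methyl member, 0.18 e, is more positive than that at the transition state of the hydrogen member, 0.04 e. Beyond C8, the two members are about the same in the mean share of their change in bond order that the four forming and breaking bonds have made, the charge on H4, the charge on N4, the charge on B9, the charge on H9, the charge on O6 and the synchronicity, all at the transition state.

Where does the step end? The reaction energy in electronic energy between the separate, relaxed molecules of the two sides at ωB97M-V/def2-TZVP//B3LYP-D3(BJ)/def2-SVP in the gas phase for the hydrogen member, -26.2 kcal/mol, is lower than that for the methyl member, -20.5 kcal/mol.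

Finally, the barrier in electronic energy above the separated molecules at B3LYP-D3(BJ)/def2-SVP in the gas phase for the methyl member, -0.7 kcal/mol, is higher than that for the hydrogen member, -4.2 kcal/mol.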